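Student: when somebody quotes the barrier of this allyl transfer from boron to formaldehyde, which number do they mean?

Tutor: Let us start with the drawn structures. In `CO[B:7](OC)[CH2:5]/[CH:4]=[CH:6]/Cl` the boron B7 carries two methoxy groups and the methylene carbon C5. C5 is joined to C4, and C4 is doubly bonded to C6, which bears the chlorine. The other molecule is `[CH2:2]=[O:3]`. On the way to `CO[B:7](OC)[O:3][CH2:2][C@H:6](Cl)[CH:4]=[CH2:5]`, C6-C2 forms and B7-O3 forms, while C5-B7 breaks. C4-C5 rises to a double bond, C6-C4 drops to a single bond, and O3-C2 drops to a single bond. At the transition state the reacting atoms form a ring of six atoms, in the boat shape.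

A forecaster who saw only the structures reasoned that the methoxy groups feed lone-pair density to boron and should make the climb harder. It reasoned that the chlorine pulls density from the carbon that must attack, which would add to the cost. The forecaster thought the small carbonyl partner would cause no trouble, but it expected the boat to cost extra against a chair. For the overall energy, the forecaster argued that a weak bond to boron and a carbonyl pi bond would be traded for a strong boron-oxygen bond and a carbon-carbon sigma bond, so the step should release energy.

Now a convention is needed: barriers are counted from the separated molecules; unless something else is named they are given in electronic energy, in the gas phase, at ωB97M-V/def2-TZVP//B3LYP-D3(BJ)/def2-SVP. For the saddle point the calculation finds a 10.6 kcal/mol barrier in electronic energy above the separated molecules at ωB97M-V/def2-TZVP//B3LYP-D3(BJ)/def2-SVP in the gas phase. On this height, the blind forecast of 19.0 kcal/mol for the barrier in electronic energy above the separated molecules at ωB97M-V/def2-TZVP//B3LYP-D3(BJ)/def2-SVP in the gas phase was 8.4 kcal/mol too high. The two sides of the step are linked by a reaction energy in electronic energy between the separate, relaxed molecules of the two sides at ωB97M-V/def2-TZVP//B3LYP-D3(BJ)/def2-SVP in the gas phase that comes to -49.7 kcal/mol. The blind forecast of -27.0 kcal/mol for the reaction energy in electronic energy between the separate, relaxed molecules of the two sides at ωB97M-V/def2-TZVP//B3LYP-D3(BJ)/def2-SVP in the gas phase was 22.7 kcal/mol too high.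

Next, the kind of energy. Going from electronic energy to electronic energy with zero-point energy at B3LYP-D3(BJ)/def2-SVP in the gas phase raises the barrier, counted from the separated molecules, by 2.3 kcal/mol. Going from electronic energy to enthalpy at B3LYP-D3(BJ)/def2-SVP in the gas phase moves the barrier, counted from the separated molecules, by 0.7 kcal/mol, which counts as about the same. The free energy of activation is the free energy of the saddle point minus that of the starting molecules, with thermal and entropy terms included at a chosen temperature and standard state. Here the computed value is a 26.2 kcal/mol barrier in free energy (harmonic, 1 atm) above the separated molecules at ωB97M-V/def2-TZVP//B3LYP-D3(BJ)/def2-SVP in the gas phase. Treating the low modes differently yields a 25.7 kcal/mol barrier in free energy (low modes after Grimme, 1 atm) above the separated molecules at ωB97M-V/def2-TZVP//B3LYP-D3(BJ)/def2-SVP in the gas phase. The other standard state brings a 24.3 kcal/mol barrier in free energy (harmonic, 1 M) above the separated molecules at ωB97M-V/def2-TZVP//B3LYP-D3(BJ)/def2-SVP in the gas phase, and with both choices there is a 23.8 kcal/mol barrier in free energy (low modes after Grimme, 1 M) above the separated molecules at ωB97M-V/def2-TZVP//B3LYP-D3(BJ)/def2-SVP in the gas phase.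

Finally, the level of theory: keeping the structures of the saddle point and of the minima on both sides as B3LYP-D3(BJ)/def2-SVP gave them, the barrier in electronic energy above the separated molecules in the gas phase is 4.7 kcal/mol at B3LYP-D3(BJ)/def2-SVP, 10.7 kcal/mol at B3LYP-D3(BJ)/def2-TZVP, 6.6 kcal/mol at PBE0-D3(BJ)/def2-TZVP, 14.0 kcal/mol at ωB97X-D/def2-TZVP and 10.6 kcal/mol at ωB97M-V/def2-TZVP.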